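`O=C(C(F)(F)F)[C:7]#[N+:3][S-:4].C[C:2](C)=[N:9]C1CC1`

The bonds to be made are C7-C2 and S4-N9, and none has to be broken, in the reaction `O=C(C(F)(F)F)[C:7]#[N+:3][S-:4].C[C:2](C)=[N:9]C1CC1>>C[C:2]1(C)[C:7](C(=O)C(F)(F)F)=[N:3][S:4][N:9]1C1CC1`. The step drawn here, read from left to right, is a 1,3-dipolar cycloaddition of a nitrile sulfide to an imine. This way round is one of two ways in which these two partners could add; calculation alone does not settle which way such partners take in an experiment. The nitrile sulfide `O=C([C:7]#[N+:3][S-:4])C(F)(F)F` is an open chain that holds three of the reacting atoms: C7, N3 and S4. C7 is triple bonded to N3 and carries a trifluoroacetyl group through the carbonyl carbon of that group. N3 bears a formal positive charge, and S4, at the end of the chain, bears a formal negative charge. The imine `C[C:2](C)=[N:9]C1CC1` brings the other two reacting atoms. C2 carries two methyl groups and is double bonded to N9, and N9 carries a cyclopropyl ring. The product `C[C:2]1(C)[C:7](C(=O)C(F)(F)F)=[N:3][S:4][N:9]1C1CC1` has a five-membered ring, made up of C2, C7, N3, S4 and N9, and it has no formal charges. C7-C2 is a new bond that joins the carbon bearing the trifluoroacetyl group to the carbon bearing the two methyl groups. S4-N9 is a new bond that joins the sulfur end of the chain to the imine nitrogen. C2-N9 drops to a single bond. C7-N3 drops to a double bond, which lies in the ring. In the product, S4 stands between the two nitrogen atoms N3 and N9. C2 is bonded to three carbon atoms and one nitrogen atom, and N9 is bonded to C2, S4 and the cyclopropyl ring. The energies are electronic, in the gas phase; the geometries come from B3LYP-D3(BJ)/def2-SVP and stay the same at both levels; a reaction energy is the difference between the separate, relaxed molecules of the two sides. This step's reaction energy reads -32.5 kcal/mol at B3LYP-D3(BJ)/def2-SVP and -44.2 kcal/mol at ωB97M-V/def2-TZVP; that is a shift of -11.7 kcal/mol. Within the class, over 71 counted steps, shifts run from -6.6 kcal/mol to -4.4 kcal/mol in eight cases of ten, with a median of -5.4 kcal/mol; this step, not one of those counted, lies under that span. With a further step of this class in hand, the reaction energy at ωB97M-V/def2-TZVP is estimated as the one at B3LYP-D3(BJ)/def2-SVP less 5.4 kcal/mol; 1.2 kcal/mol is the margin, that span's farthest reach from its median; that margin is on the change of level alone. On this step: -32.5 kcal/mol less 5.4 kcal/mol gives -37.9 kcal/mol, against -44.2 kcal/mol at ωB97M-V/def2-TZVP, a gap of 6.3 kcal/mol, outside the margin; if the 5.4 kcal/mol is left out, the gap comes to 11.7 kcal/mol.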